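A forecaster working blind on this case had the drawn structures to look at, the bonds marked as changing, the level and the medium, and every number of the calculation stayed out of its sight. The reaction in front of it runs `c1ccc(O[C:2]([CH:3]=[C:6]=[O:5])=[O:8])cc1.CO[C:1]#[CH:7]>>CO[c:1]1[o:8][c:2](Oc2ccccc2)[cH:3][c:6](=[O:5])[cH:7]1`.

As drawn, from left to right, this step is a [4+2] cycloaddition of an alpha-oxoketene with an alkyne to a 4H-pyran-4-one.

Partner A is `[O:5]=[C:6]=[CH:3][C:2](=[O:8])Oc1ccccc1`, which bears C2, C3, O5, C6 and O8, and partner B is `[CH:7]#[C:1]OC`, which bears C1 and C7. Two bonds form, O8-C1 and C6-C7. C1 carries the methoxy group, C2 carries the phenoxy group, and O5 stays on C6 as the carbonyl oxygen of the product. The product contains a six-membered ring.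

The forecaster reasoned that the polarity of the two partners should decide how the step runs. It reasoned that C6 should be strongly electrophilic because the ester group would pull density away through C3. The forecaster argued that the methoxy oxygen should donate into the triple bond, which would make C7 the nucleophilic end. C7 was thought to attack C6, and O8 was thought to close onto C1. The forecaster concluded that C6-C7 should be well along at the transition state, and that O8-C1 should still be long. The forecaster judged the step to be strongly exothermic, and it concluded that the transition state should be early. The forecaster guessed a figure for the barrier and a length for each forming bond.

Now the calculation, beginning with the geometry of the saddle point. The optimised structure has a C6-C7 distance of 2.07 Å at the transition state. The forecast of 2.15 Å for C6-C7 is 0.08 Å longer than the calculated value and counts as a hit. On the oxygen side the saddle point shows an O8-C1 distance of 2.71 Å. The forecast of 2.75 Å for O8-C1 is 0.04 Å longer than the calculated value and counts as a hit. The closed ring of the product has an O8-C1 distance of 1.36 Å at the product end of the path and a C6-C7 distance of 1.46 Å.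

Lengths alone leave open how far the electrons have moved, and by bond order is meant the Wiberg bond order in the IAO basis, at B3LYP-D3(BJ)/def2-SVP. How far have the two forming bonds come? The bond order of O8-C1 at the transition state, 0.02, is smaller than that of C6-C7, 0.33. C6-C7 has covered 30% of the way to its product bond order at the transition state, and O8-C1 has covered 1% of the way to its product bond order. On average the two forming bonds stand at 16% of their change in bond order. Inside partner A the saddle point has a bond order of 1.15 for C2-C3, a bond order of 1.67 for O8-C2 and a bond order of 1.49 for C3-C6. The alkyne of partner B shows a bond order of 2.39 for C1-C7.

Turning to the look of the transition state, the blind forecast that the transition state would be early holds: this is an early transition state. Along the path O8-C1 lags behind C6-C7. The path runs in two stages through a single transition state, with no minimum between them.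

The frontier orbitals of the two molecules come next: the gap from the HOMO of partner B to the LUMO of partner A at B3LYP-D3(BJ)/def2-SVP, 4.7 eV, is smaller than the gap from the HOMO of partner A to the LUMO of partner B at B3LYP-D3(BJ)/def2-SVP, 8.1 eV.

For the energies, what follows is electronic energy at ωB97M-V/def2-TZVP on geometries from B3LYP-D3(BJ)/def2-SVP in the gas phase wherever nothing else is named, with each barrier counted from the complex of the two partners. The step as a whole carries a reaction energy in electronic energy between the minima at the two ends of the path at ωB97M-V/def2-TZVP//B3LYP-D3(BJ)/def2-SVP in the gas phase that comes to -49.8 kcal/mol. Reshaping the two molecules for the saddle point has its price, and the electronic distortion energy of partner B at B3LYP-D3(BJ)/def2-SVP in the gas phase, 5.4 kcal/mol, is smaller than that of partner A, 17.7 kcal/mol. Against this stands an electronic interaction energy of -20.2 kcal/mol between the two distorted partners at the transition state at B3LYP-D3(BJ)/def2-SVP in the gas phase. The 17.7 kcal/mol of electronic energy to distort partner A, the 5.4 kcal/mol of electronic energy to distort partner B and the electronic interaction energy of -20.2 kcal/mol between them add up to the barrier of 2.9 kcal/mol in electronic energy above the separated molecules at B3LYP-D3(BJ)/def2-SVP in the gas phase.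

The reference point then changes, and the calculation arrives at a barrier of 16.0 kcal/mol in electronic energy above the complex of the two partners at ωB97M-V/def2-TZVP//B3LYP-D3(BJ)/def2-SVP in the gas phase. The blind forecast of 12.0 kcal/mol for the barrier in electronic energy above the complex of the two partners at ωB97M-V/def2-TZVP//B3LYP-D3(BJ)/def2-SVP in the gas phase lies 4.0 kcal/mol under the calculated value.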